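Start with what is drawn. The phenyl member is `c1ccc([N+:8](=[CH2:1])[O-:4])cc1.Brc1ccc([C:6]#[CH:7])cc1>>Brc1ccc([C:6]2=[CH:7][O:4][N:8](c3ccccc3)[CH2:1]2)cc1`. Its nitrone `[CH2:1]=[N+:8]([O-:4])c1ccccc1` has a phenyl ring on N8, a bare methylene end at C1 and the oxygen O4. The alkyne `[CH:7]#[C:6]c1ccc(Br)cc1` has a terminal C7 and an internal C6 that carries the bromophenyl ring. The cyclopropyl member uses the same alkyne with the nitrone `[CH2:1]=[N+:8]([O-:4])C1CC1`. Only the group on N8 is changed. N8 makes no new bond, but it is bonded to both C1 and O4, the two nitrone atoms that do. C1-C6 forms and O4-C7 forms. The products are `Brc1ccc(C2=CON(c3ccccc3)C2)cc1` and `Brc1ccc(C2=CON(C3CC3)C2)cc1`, each with a new ring of five atoms.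

From the structures, the forecaster reasoned that the phenyl ring should hold the starting nitrone low through conjugation with the carbon-nitrogen double bond. The forecaster expected a share of that conjugation to be lost on the way up, which would leave the phenyl member with a higher barrier. The forecaster argued that the phenyl group would also pull electron density from the dipole. The forecaster pictured the cyclopropyl ring as a donor that would make the nitrone more nucleophilic, and it reasoned that this ring would have no extended conjugation to lose. The forecaster expected the cyclopropyl member to have the lower barrier, with a gap coming from an electronic effect passed through one atom.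

Unless the sentence names something else, read every energy as electronic energy at ωB97M-V/def2-TZVP on geometries from B3LYP-D3(BJ)/def2-SVP in the gas phase and every barrier as measured from the separated molecules. The blind forecast that the cyclopropyl member would have the lower barrier does not hold: the barrier in electronic energy above the separated molecules at ωB97M-V/def2-TZVP//B3LYP-D3(BJ)/def2-SVP in the gas phase for the phenyl member, 10.6 kcal/mol, is lower than that for the cyclopropyl member, 14.5 kcal/mol. On the size of the gap, the blind forecast of 2.5 kcal/mol for the gap by which the cyclopropyl member would lie below the other, both barriers taken in electronic energy above the separated molecules at ωB97M-V/def2-TZVP//B3LYP-D3(BJ)/def2-SVP in the gas phase, came out 6.4 kcal/mol too large. In the calculation, with the group on N8 changed, the barrier in electronic energy above the separated molecules at ωB97M-V/def2-TZVP//B3LYP-D3(BJ)/def2-SVP in the gas phase of the cyclopropyl member lies 3.9 kcal/mol above that of the phenyl member.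

Now for the transition states. Bond orders are Wiberg bond orders in the IAO basis, at B3LYP-D3(BJ)/def2-SVP. The group on N8 stands next to C1. The next bond to ask about is C1-C6, and then O4-C7. The optimised phenyl structure shows 2.26 Å for C1-C6 and 2.04 Å for O4-C7 at the transition state of the phenyl member, and the optimised cyclopropyl structure shows 2.21 Å for C1-C6 and 2.03 Å for O4-C7 at the transition state of the cyclopropyl member. C1-C6 at the transition state of the phenyl member, 2.26 Å, is longer than that bond at the transition state of the cyclopropyl member, 2.21 Å. The two members are about the same in the O4-C7 distance, the share of its change in bond order that C1-C6 has made and the share of its change in bond order that O4-C7 has made, all at the transition state. Within each member, O4-C7 and C1-C6 are about equally far along at the transition state of the phenyl member. Likewise, at the transition state of the cyclopropyl member, C1-C6 and O4-C7 are about equally far along. The transition state is early in both members.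

Next comes the end of the step, where the reaction energy in electronic energy between the separate, relaxed molecules of the two sides at ωB97M-V/def2-TZVP//B3LYP-D3(BJ)/def2-SVP in the gas phase for the cyclopropyl member, -50.7 kcal/mol, is higher than that for the phenyl member, -53.0 kcal/mol. A second set of barriers closes the comparison: the barrier in electronic energy above the separated molecules at B3LYP-D3(BJ)/def2-SVP in the gas phase for the cyclopropyl member, 10.1 kcal/mol, is higher than that for the phenyl member, 5.9 kcal/mol.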